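Two drawn bonds to track in `C/[CH:7]=[CH:4]/[CH2:3][O:6][c:1]1cc[c:8](-c2ccco2)[cH:2][cH:10]1>>C[C@@H:7]([CH:4]=[CH2:3])[C@H:10]1[C:1](=[O:6])C=C[C:8](c2ccco2)=[CH:2]1`: C10-C7 forms and O6-C3 breaks. Reading the reactant `C/[CH:7]=[CH:4]/[CH2:3][O:6][c:1]1cc[c:8](-c2ccco2)[cH:2][cH:10]1`: O6 links the ring carbon C1 to the methylene carbon C3, C3 carries C4, and C4 is double-bonded to C7, which bears the methyl group. C10 is the ring carbon next to C1, and the furan ring stands on C8, opposite C1 in the benzene ring.

The drawing changes elsewhere too. C1-O6 rises to a double bond, C3-C4 rises to a double bond, and C4-C7 drops to a single bond. In the product `[CH2:3]=[CH:4][C@H:7](C)[C@@H:10]1[CH:2]=[C:8](c2ccco2)C=C[C:1]1=[O:6]` the six-membered ring has lost its benzene pattern: C1 is a ketone carbon, C10 is a saturated carbon, C10-C1 and C10-C2 drop to single bonds, and C2-C8 rises to a double bond.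

As drawn, from left to right, this step is a Claisen-type [3,3]-sigmatropic rearrangement of an allyl vinyl or allyl aryl ether, sulfide or amine.

At the saddle point, C10, C1, O6, C3, C4 and C7 form a ring of six, a boat. That saddle point and the minima on both sides were optimised at B3LYP-D3(BJ)/def2-SVP in the gas phase; PBE0-D3(BJ)/def2-SVP and ωB97M-V/def2-TZVP enter as single points on those geometries.

Open questions for later me: how high does the saddle point stand above the ether, and what does each level do to that number? Energy convention for these notes: what follows is electronic energy at B3LYP-D3(BJ)/def2-SVP in the gas phase, with each barrier counted from the reactant at its lowest located minimum, wherever nothing else is named.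

Shifts come before barriers, starting from the level of the geometry and taking one single point at a time. Set against B3LYP-D3(BJ)/def2-SVP, PBE0-D3(BJ)/def2-SVP//B3LYP-D3(BJ)/def2-SVP raises the barrier, counted from the reactant at its lowest located minimum, by 4.5 kcal/mol; both barriers are in electronic energy in the gas phase. The second single point changes the basis set along with the functional. Set against B3LYP-D3(BJ)/def2-SVP, ωB97M-V/def2-TZVP//B3LYP-D3(BJ)/def2-SVP raises the barrier, counted from the reactant at its lowest located minimum, by 7.4 kcal/mol; both barriers are in electronic energy in the gas phase.

With the shifts noted, what is the barrier itself at each level? Keeping the structures of the saddle point and of the minima on both sides as B3LYP-D3(BJ)/def2-SVP gave them, the barrier in electronic energy above the reactant at its lowest located minimum in the gas phase is 35.3 kcal/mol at B3LYP-D3(BJ)/def2-SVP, 39.8 kcal/mol at PBE0-D3(BJ)/def2-SVP and 42.7 kcal/mol at ωB97M-V/def2-TZVP.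

The other end of the path is still open: what separates the ether from the ketone in energy? The calculation gives a reaction energy that comes to 13.5 kcal/mol between the reactant and the product, each at its lowest located minimum, in electronic energy at B3LYP-D3(BJ)/def2-SVP in the gas phase. Next comes a reaction energy that comes to 13.6 kcal/mol between the reactant and the product, each at its lowest located minimum, in electronic energy at PBE0-D3(BJ)/def2-SVP//B3LYP-D3(BJ)/def2-SVP in the gas phase. The remaining single point brings a reaction energy that comes to 10.8 kcal/mol between the reactant and the product, each at its lowest located minimum, in electronic energy at ωB97M-V/def2-TZVP//B3LYP-D3(BJ)/def2-SVP in the gas phase.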